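`C[N+:2](=[CH2:4])[CH2-:9].COC(=O)O[CH:3]=[CH2:8]>>COC(=O)O[C@@H:3]1[CH2:9][N:2](C)[CH2:4][CH2:8]1`

`C[N+:2](=[CH2:4])[CH2-:9].C[CH:3]=[CH2:8]>>C[N:2]1[CH2:4][CH2:8][C@H:3](C)[CH2:9]1`

One class holds both reactions shown: taken from left to right as drawn, either one is a 1,3-dipolar cycloaddition of an azomethine ylide to an alkene.

The methoxycarbonyloxy group on C3 of the methoxycarbonyloxy member is replaced by a methyl group in the methyl member, and this is the single change between the two reactions as drawn. The left-hand side of each reaction holds two separate molecules. One is the azomethine ylide: N2 carries a methyl group and a formal positive charge, with a double bond to C4 and a single bond to C9, and C9 carries a formal negative charge. The other is the alkene with its double bond C8-C3, where C8 is a methylene end and C3 bears the varied group. The right-hand side of each reaction holds one molecule, a saturated five-membered ring of N2, C4, C8, C3 and C9 with no formal charges. Two bonds form in both reactions, C4-C8 and C9-C3. C4-N2 drops to a single bond, and C8-C3 drops to a single bond. The varied group sits directly on C3 on both sides: on an alkene carbon on the left, and on a ring carbon bonded to C8 and C9 on the right. An oxygen atom joins it to C3 in the methoxycarbonyloxy member, a carbon atom in the methyl member.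

Structures are not part of the comparison: reactants and products are those optimised at B3LYP-D3(BJ)/def2-SVP for both levels; reaction energies are ranked with their signs, the more negative being the lower, and not ranked at 1.0 kcal/mol or less apart; the reaction energies compared are electronic ones, for the gas phase; either member's reaction energy is a difference between the separate, relaxed molecules of the two sides: right-hand side less left-hand side.

The methoxycarbonyloxy member has a reaction energy of -70.7 kcal/mol at B3LYP-D3(BJ)/def2-SVP, the methyl member one of -69.1 kcal/mol: a difference of 1.6 kcal/mol, and the methoxycarbonyloxy member lies lower.

The reaction energies at ωB97M-V/def2-TZVP are -75.8 kcal/mol (the methoxycarbonyloxy member) and -73.4 kcal/mol (the methyl member), so that the methoxycarbonyloxy member lies 2.4 kcal/mol lower.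

On paper, the methyl member's reaction forwards and the methoxycarbonyloxy member's backwards add up to an exchange, whose energy is the methyl member's reaction energy less the methoxycarbonyloxy member's.

Between B3LYP-D3(BJ)/def2-SVP and ωB97M-V/def2-TZVP the shifts in reaction energy are -5.1 kcal/mol for the methoxycarbonyloxy member, -4.3 kcal/mol for the methyl member; the difference reads +1.6 kcal/mol at B3LYP-D3(BJ)/def2-SVP and +2.4 kcal/mol at ωB97M-V/def2-TZVP and so changes by 0.8 kcal/mol.

For 381 pairs from 354 reactions of the class, a pair's difference changes by a median of 0.6 kcal/mol, against 6.8 kcal/mol for a reaction energy alone, both as sizes; in eight pairs out of ten the change is 1.3 kcal/mol or less; ranking is possible at B3LYP-D3(BJ)/def2-SVP for 298 pairs: at ωB97M-V/def2-TZVP the ranking comes out the same in 265, opposite in 1, too close to call in 32; that count includes this pair.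

If a further pair from the class is to be judged, take the difference as it stands at B3LYP-D3(BJ)/def2-SVP and use that value at ωB97M-V/def2-TZVP: eight pairs out of ten stay within 1.3 kcal/mol; in 265 of the 298 ranked pairs the lower member stays the same; single reaction energies are shifted at least twice as much, 6.8 kcal/mol against 0.6 kcal/mol in the median; agreement between the two settings is counted; the accuracy of either level is a separate matter.

Held against that rule, this pair's difference changes by 0.8 kcal/mol, within the rule's 1.3 kcal/mol; the methoxycarbonyloxy member stays the lower member, at B3LYP-D3(BJ)/def2-SVP and at ωB97M-V/def2-TZVP.

How often such an estimate holds was counted on some computed cases of the class; for further cases it may hold less often.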